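The forecaster reasoned from `C/[N:6]=[CH:5]\C.C[O:2][CH2:1]C>>C[N:6]([C@@H:5](C)[O:2]C)[CH2:1]C` that one four-center event would carry the ethyl carbon of an ether from oxygen to the nitrogen of an imine. Partner A is `C[CH2:1][O:2]C`, which bears C1 and O2, and partner B is `C/[CH:5]=[N:6]\C`, which bears C5 and N6. In partner A, C1 is the methylene carbon of the ethyl group, and O2 also bears a methyl group. In partner B, C5 and N6 are joined by the double bond, and each of these two atoms carries one methyl group. The drawing fixes the bookkeeping: C1-N6 and O2-C5 form, C1-O2 breaks, and C5-N6 drops to a single bond. In the product N6 bears the methyl group, the ethyl group and C5, while C5 bears its methyl group and O2.

The forecaster pictured C1, O2, C5 and N6 in a single ring of four atoms at the transition state. It reasoned that additions of this four-center kind would be electronically disfavored. The forecaster argued that a saturated primary carbon in transit would have no way to delocalize charge between oxygen and nitrogen. The methyl groups on the imine should help a little, and the methoxy oxygen should be a reasonable nucleophile. The forecaster concluded that neither feature would relieve the orbital mismatch of the arrangement. The barrier should therefore belong to the range of uncatalyzed group transfers, counted from the weakly bound encounter complex. The forecaster reasoned that trading a pi bond and one sigma bond for two sigma bonds would leave the reaction roughly thermoneutral to mildly exothermic, so the transition state should be central. C1 should be in flight at that point, so its new bond to N6 should be long. The forecaster thought that O2 would close on C5 as a shorter-range contact between two first-row atoms. Partial polar assistance should put that contact somewhat further on.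

In the calculation the path has a single stage, and the saddle point carries a single imaginary frequency of 549i cm-1. What does reaching that point demand in energy? What follows is electronic energy at ωB97M-V/def2-TZVP on geometries from B3LYP-D3(BJ)/def2-SVP in the gas phase wherever nothing else is named, with each barrier counted from the complex of the two partners. Reshaping the two molecules for the saddle point has its price on each side, with an electronic distortion energy of partner A of 60.7 kcal/mol at B3LYP-D3(BJ)/def2-SVP in the gas phase and an electronic distortion energy of partner B of 18.1 kcal/mol at B3LYP-D3(BJ)/def2-SVP in the gas phase. The distorted pair then meets with an electronic interaction energy of -6.6 kcal/mol between the two distorted partners at the transition state at B3LYP-D3(BJ)/def2-SVP in the gas phase. The climb appears in one form as a barrier in electronic energy above the separated molecules at B3LYP-D3(BJ)/def2-SVP in the gas phase that comes to 72.3 kcal/mol. The reference figure for this step is a barrier in electronic energy above the complex of the two partners at ωB97M-V/def2-TZVP//B3LYP-D3(BJ)/def2-SVP in the gas phase that comes to 81.5 kcal/mol. The blind forecast of 55.0 kcal/mol for the barrier in electronic energy above the complex of the two partners at ωB97M-V/def2-TZVP//B3LYP-D3(BJ)/def2-SVP in the gas phase was 26.5 kcal/mol too low. The balance of the whole step is a reaction energy of -14.8 kcal/mol in electronic energy between the minima at the two ends of the path at ωB97M-V/def2-TZVP//B3LYP-D3(BJ)/def2-SVP in the gas phase.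

Attention now moves to the geometry of the ring. For the new bond at nitrogen, the path offers C1-N6 measuring 1.46 Å at the product end of the path and C1-N6 measuring 2.39 Å at the transition state. The forecast of 2.15 Å for C1-N6 was 0.24 Å too short. The bond from oxygen to the imine carbon has the two values O2-C5 measuring 1.44 Å at the product end of the path and O2-C5 measuring 1.59 Å at the transition state. The forecast of 1.95 Å for O2-C5 was 0.36 Å too long. The bond being given up spans C1-O2 measuring 1.42 Å at the reactant end of the path and C1-O2 measuring 2.04 Å at the transition state. C1-O2 at the transition state, 2.04 Å, is longer than O2-C5, 1.59 Å.

For the electronic description that comes next, by bond order is meant the Wiberg bond order in the IAO basis, by charge the IAO charge, at B3LYP-D3(BJ)/def2-SVP. Between the two molecules, partner A has given up 0.14 e of charge at the transition state and partner B has taken up 0.14 e of charge at the transition state. The nitrogen of partner B has N6 with a charge of -0.27 e at the reactant end of the path and N6 with a charge of -0.45 e at the transition state. Its neighbor in the double bond has C5 with a charge of 0.04 e at the reactant end of the path and C5 with a charge of 0.18 e at the transition state. The two new bonds carry C1-N6 with a bond order of 0.38 and O2-C5 with a bond order of 0.66. The two old bonds retain C1-O2 with a bond order of 0.38 and C5-N6 with a bond order of 1.27. Along the reaction coordinate, C1-N6 makes up 12% of the stretching of the three forming and breaking bonds in the imaginary mode, O2-C5 makes up 38% of the stretching of the three forming and breaking bonds in the imaginary mode and C1-O2 makes up 51% of the stretching of the three forming and breaking bonds in the imaginary mode. Bond by bond, C1-N6 stands at 38% of its change in bond order at the transition state, O2-C5 stands at 74% of its change in bond order and C1-O2 stands at 60% of its change in bond order. On average the three forming and breaking bonds stand at 57% of their change in bond order, with a synchronicity of 0.83 at the transition state. The blind forecast that the transition state would be central holds: this is a central transition state.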